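What did the forecaster have before it, and what was withheld? It had the drawn reactant `C=[C:7](C)[CH:1](C)[NH:2][CH:9]=O` and the two drawn products, `[H]/[N:2]=[CH:1]/C` and `C=[C:7](C)[CH:9]=O`. It had the list of bonds that change, and the method and medium that were to be used. It had no energy, no length and no bond order from any optimised structure.

The drawings themselves say this much. C7 is joined to C1, C1 to N2 and N2 to C9. A new bond C7-C9 forms, so the four atoms make a ring. C7-C1 breaks and C9-N2 breaks. The formyl group leaves nitrogen and ends on C7, next to the terminal methylene group, while C1 and N2 stay joined in the imine.

How did the forecaster get from there to a barrier? The forecaster reasoned that only four atoms take part and that the methylene group would be a spectator. It reasoned that no wider ring would be open to the shift, and it expected poor orbital overlap in a distorted geometry. The forecaster thought the amide bond C9-N2 would be reluctant to stretch. It thought C7-C1 would be an ordinary carbon-carbon bond, helped somewhat by the neighbouring methylene group. The forecaster judged that the growing imine would give some relief at nitrogen, and it concluded that the barrier should be the one usual for orbitally disfavoured shifts of this kind.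

And the geometry? The forecaster expected all the changing bonds to be at about the middle of their change. It expected a long forming C7-C9 distance and a stretched C9-N2 distance, and it pictured a central transition state.

What has to be known first is where the atoms stand at the saddle point, beginning with the new bond. The optimised structure has C7-C9 at 1.69 Å at the transition state, against C7-C9 at 1.50 Å at the product end of the path. The blind forecast of 2.10 Å for C7-C9 at the transition state came out 0.41 Å too long.

Next, the amide bond. It starts with C9-N2 at 1.36 Å at the reactant end of the path, and the saddle point shows C9-N2 at 1.65 Å at the transition state. On this length, the forecast of 1.95 Å for C9-N2 came out 0.30 Å too long.

What of the third bond, on which no length was staked? The calculation finds C7-C1 at 1.53 Å at the reactant end of the path and C7-C1 at 1.98 Å at the transition state.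

Lengths alone do not say how far a bond has changed, so a measure is needed. Here the bond orders are of Wiberg's kind, in the IAO basis and the charges are IAO charges, at B3LYP-D3(BJ)/def2-SVP. By that measure C7-C9 has covered 67% of the way to its product bond order at the transition state, and C7-C1 has covered 56% of the way to its product bond order. For the amide bond, C9-N2 has covered 46% of the way to its product bond order. The bond that stays, between carbon and nitrogen, appears as C1-N2 with a bond order of 1.17. Does any charge shift along with this? Nitrogen carries -0.34 e on N2 at the reactant end of the path and -0.49 e on N2 at the transition state. Its neighbour has 0.01 e on C1 at the reactant end of the path and 0.14 e on C1 at the transition state. As for the course of the reaction, the path has a single stage. Over the ring as a whole, the three forming and breaking bonds have made 56% of their change in bond order on average at the transition state. Where that places the saddle point: the blind forecast that the transition state would be central holds: this is a central transition state.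

How high does all this lie? A convention must come before any energy: energies are given in electronic energy at M06-2X/def2-TZVP//B3LYP-D3(BJ)/def2-SVP in the gas phase, unless something else is named, and a barrier is counted from the minimum at the reactant end of the path. The two fragments are reached with a 28.6 kcal/mol reaction energy in electronic energy between the minima at the two ends of the path at M06-2X/def2-TZVP//B3LYP-D3(BJ)/def2-SVP in the gas phase. The climb to the four-membered ring comes out as a 94.8 kcal/mol barrier in electronic energy above the minimum at the reactant end of the path at M06-2X/def2-TZVP//B3LYP-D3(BJ)/def2-SVP in the gas phase. The blind forecast of 62.0 kcal/mol for the barrier in electronic energy above the minimum at the reactant end of the path at M06-2X/def2-TZVP//B3LYP-D3(BJ)/def2-SVP in the gas phase came out 32.8 kcal/mol too low.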